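`C[C:8](=[CH2:1])[NH:4][OH:9]`

Question: for the shift of H9 from O9 to C1 in `C=C(C)NO`, how high is the barrier, how long are the two changing bonds at the saddle point, and where along the change does the transition state stand?

The forecaster could see the two drawn structures, the list of bonds that change, and the method and medium that were to be used. It could see no energy, no optimised geometry and no bond order. The labelled reaction is `C[C:8](=[CH2:1])[NH:4][OH:9]>>C[C:8]([CH3:1])=[NH+:4][O-:9]`. In the reactant, C8 carries a methyl group, a double bond to the methylene carbon C1 and a single bond to N4. N4 in turn bears a hydrogen and the hydroxyl oxygen O9, to which H9 is attached. In the product `C[C:8]([CH3:1])=[NH+:4][O-:9]`, the former H9 sits on C1, which has become a methyl carbon, N4 carries a formal positive charge and O9 a formal negative one. O9-H9 breaks and C1-H9 forms. As drawn, N4-C8 rises to a double bond and C8-C1 drops to a single bond. No second molecule takes part, so the hydrogen must pass from one end of the chain O9, N4, C8, C1 to the other within the same molecule.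

From these structures the forecaster reasoned that the barrier would be set mainly by the cyclic arrangement through which the hydrogen has to travel. It expected the angle at the moving hydrogen to bend away from linear. The forecaster thought that handing a hydrogen between two atoms that are not bonded to each other should be costly. It expected the methyl group on C8 to help only slightly. The forecaster argued that a transfer with no assisting partner would have to be purely unimolecular, and it guessed its barrier accordingly. For the geometry, the forecaster pictured the hydrogen roughly midway between its two partners. It reasoned that carbon should accept the hydrogen at a longer distance than the one at which oxygen lets it go, so that the forming bond would be the longer of the two at the saddle point. For the position of the transition state, the forecaster expected neither end of the path to shape it clearly, and it guessed a central one.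

Now the calculation, geometry before energy. The hydroxyl bond starts from an O9-H9 distance of 0.98 Å at the reactant end of the path. At the saddle point the optimised structure has an O9-H9 distance of 1.27 Å at the transition state. On this breaking bond, the forecast of 1.25 Å for O9-H9 came out 0.02 Å too short, which counts as a hit. The other contact of the moving hydrogen shows a C1-H9 distance of 1.45 Å, on its way to a C1-H9 distance of 1.10 Å at the product end of the path. The blind forecast of 1.45 Å for C1-H9 at the transition state came out exactly right, which counts as a hit.

The energy comes next, and it needs a convention: energies are given in electronic energy at M06-2X/def2-TZVP//B3LYP-D3(BJ)/def2-SVP in the gas phase, unless something else is named, and a barrier is counted from the minimum at the reactant end of the path. For the passage of H9 across the chain the calculation finds a barrier in electronic energy above the minimum at the reactant end of the path at M06-2X/def2-TZVP//B3LYP-D3(BJ)/def2-SVP in the gas phase that comes to 29.0 kcal/mol. As to the height of this climb, the blind forecast of 36.0 kcal/mol for the barrier in electronic energy above the minimum at the reactant end of the path at M06-2X/def2-TZVP//B3LYP-D3(BJ)/def2-SVP in the gas phase came out 7.0 kcal/mol too high. The two ends of the path are separated by a reaction energy of -3.0 kcal/mol in electronic energy between the minima at the two ends of the path at M06-2X/def2-TZVP//B3LYP-D3(BJ)/def2-SVP in the gas phase.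

What remains is how far the bonds have changed at the saddle point. For that question, charges are IAO charges and bond orders are Wiberg bond orders in the IAO basis, at B3LYP-D3(BJ)/def2-SVP. The moving hydrogen is tied to its two partners with a bond order of 0.45 for C1-H9 at the transition state and a bond order of 0.44 for O9-H9. The chain between them has a bond order of 1.41 for N4-C8 and a bond order of 1.31 for C8-C1. In terms of progress, C1-H9 has covered 47% of the way to its product bond order, and O9-H9 has covered 49% of the way to its product bond order. On average the two forming and breaking bonds stand at 48% of their change in bond order. Concerning the place of the saddle point along the change: the blind forecast that the transition state would be central holds: the transition state is central.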